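`N[C:5](N)=[CH:6]C[C:3](=O)[OH:4]`

The ring of atoms in which the bonds change has four members at the saddle point, C3, O4, C5 and C6, in the reaction `N[C:5](N)=[CH:6]C[C:3](=O)[OH:4]>>N[C:5](N)([OH:4])[C@@H:6]1C[C:3]1=O`. The class of this step gathers steps that start from one molecule, drawn from a public data set and recomputed at one level, in each of which, as here, a carbon-carbon bond forms, a carbon-oxygen bond forms, a carbon-oxygen bond breaks and a carbon-carbon double bond becomes a single bond. For the class it counts which bonds change and which of them share an atom, nothing else in the molecule; no member has more than 10 non-hydrogen atoms. The reactant is an open chain of four carbon atoms. At one end stands C5, which bears two amino groups and is doubly bonded to C6. C6 bears one hydrogen and a methylene carbon. That methylene carbon is joined to C3, the carbon of a carboxylic acid group, which bears a carbonyl oxygen and the hydroxyl oxygen O4. In the step, C3-O4 breaks, and O4 with its hydrogen becomes attached to C5 through the new bond C5-O4. C3 is joined to C6 through the new bond C3-C6, and C5-C6 drops to a single bond. The product contains a three-membered ring of C3, C6 and the methylene carbon, and C3 is now a ketone carbon of that ring. C6 bears one hydrogen and C5, and it is a stereocentre as drawn. C5 now bears two amino groups and the hydroxyl group. B3LYP-D3(BJ)/def2-SVP, gas phase, for energies, geometries and harmonic frequencies alike; in this class one molecule passes through the saddle point, and both barriers count from the minimum at the reactant end of the path. Zero-point energy is what a molecule's vibrations keep at absolute zero; a barrier takes in its change from starting point to saddle point. With zero-point energy the barrier of this step reads 66.6 kcal/mol, in electronic energy 69.1 kcal/mol: they differ by the correction, -2.5 kcal/mol. 120 of this class's steps give a median correction of -2.5 kcal/mol; their middle four fifths span -3.4 kcal/mol to -1.7 kcal/mol; the step told here lies inside that range. With only the electronic barrier of a further step in hand: take off 2.5 kcal/mol, keep 0.9 kcal/mol as margin; at least four of five counted steps lay inside. 69.1 kcal/mol less 2.5 kcal/mol leaves 66.6 kcal/mol; computed: 66.6 kcal/mol; the gap, 0.0 kcal/mol, lies inside the margin.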